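`O=[N+]([O-])/[CH:2]=[CH:8]/[CH:4]=[CH2:6].C=CC(=O)[CH:9]=[CH2:7]>>C=CC(=O)[C@H:9]1[C@@H:2]([N+](=O)[O-])[CH:8]=[CH:4][CH2:6][CH2:7]1`

`C/[CH:2]=[CH:8]/[CH:4]=[CH2:6].C=CC(=O)[CH:9]=[CH2:7]>>C=CC(=O)[C@H:9]1[C@@H:2](C)[CH:8]=[CH:4][CH2:6][CH2:7]1`

Taken from left to right as drawn, the one reaction is a Diels-Alder reaction and so is the other.

Both members share one molecule on the left-hand side, divinyl ketone, in which C7 and C9 belong to one of the two vinyl groups. Beside it stands an open chain of four carbon atoms, C2, C8, C4 and C6, with double bonds C8-C2 and C6-C4 joined by the single bond C4-C8. The right-hand side of each member holds one molecule, built on a six-membered carbon ring of C2, C8, C4, C6, C7 and C9. Two new bonds close this ring, C6-C7 and C2-C9, in the nitro member and the methyl member alike. C4-C8 rises to a double bond, the one double bond of the ring. C8-C2, C6-C4 and C7-C9 each drop to a single bond. On the right-hand side, C9 carries the carbonyl group with the second vinyl group. The one group that is changed sits on C2: a nitro group in the nitro member, a methyl group in the methyl member. It stands directly on an atom whose bonds change, at the end of the open chain on the left-hand side and on the ring atom bonded to C9 on the right-hand side.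

The reaction energies compared are electronic ones, for the gas phase; structures are not part of the comparison: reactants and products are those optimised at B3LYP-D3(BJ)/def2-SVP for both levels; lower means more negative or less positive, and a lower member is named only where the two differ by more than 1.0 kcal/mol; one definition serves both members: right-hand side less left-hand side, taken between the separate, relaxed molecules of the two sides.

At M06-2X/def2-TZVP the reaction energy of the nitro member is -44.6 kcal/mol and that of the methyl member -43.0 kcal/mol; the two differ by 1.6 kcal/mol, with the nitro member the lower.

The reaction energies at ωB97M-V/def2-TZVP are -46.8 kcal/mol (the nitro member) and -44.7 kcal/mol (the methyl member); the nitro member's reaction energy is the lower of the two, by 2.1 kcal/mol.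

Run the methyl member's reaction forwards and the nitro member's backwards, on paper: the energy of that exchange is the methyl member's reaction energy less the nitro member's.

The shifts from M06-2X/def2-TZVP to ωB97M-V/def2-TZVP are -2.2 kcal/mol (the nitro member) and -1.7 kcal/mol (the methyl member): the difference goes from +1.6 kcal/mol to +2.1 kcal/mol, a change of 0.5 kcal/mol.

From 3,823 reactions of this class 3,579 pairs were formed and counted: signs aside, the median is 2.6 kcal/mol for a reaction energy's shift and 0.2 kcal/mol for a difference's change, and 0.4 kcal/mol bounds the change in eight pairs out of ten; a lower member can be named at M06-2X/def2-TZVP in 2,149 pairs: at ωB97M-V/def2-TZVP the same member is lower in 2,058, the other in none, and the call is too close in 91; this pair was itself counted.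

For a pair of the class that was not counted, the difference at M06-2X/def2-TZVP is kept as the estimate at ωB97M-V/def2-TZVP, with 0.4 kcal/mol either way covering eight cases out of ten; in 2,058 of the 2,149 ranked pairs the lower member stays the same; for a single reaction energy the median shift is 2.6 kcal/mol, two times the difference's 0.2 kcal/mol or more; whether either level is right in itself, these counts do not say.

This pair: a change of 0.5 kcal/mol in the difference, outside the 0.4 kcal/mol that covers eight pairs in ten; and the nitro member keeps the lower reaction energy from M06-2X/def2-TZVP to ωB97M-V/def2-TZVP.

How often such an estimate holds was counted on some computed cases of the class; for further cases it may hold less often.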